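Which bonds have to be made and broken in `O=[C:7]=[CH:9]/[CH:4]=[CH:8]\[CH:3]=[CH:2]/Oc1ccccc1>>O=[C:7]1[CH:9]=[CH:4][CH:8]=[CH:3][C@@H:2]1Oc1ccccc1`, and what barrier does the step carry?

The step drawn here, read from left to right, is a six-electron ring closure of a dienylketene to a cyclohexa-2,4-dienone.

The bond to be made is C7-C2. C7-C9 drops to a single bond, C9-C4 rises to a double bond, C4-C8 drops to a single bond, C8-C3 rises to a double bond, and C3-C2 drops to a single bond. The drawing has no bond that breaks outright. The reactant is an open chain with a ketene at one end and a phenoxy group at the other. C7 bears the ketene oxygen and is doubly bonded to C9, and alternating single and double bonds run from C9 through C4, C8 and C3 to C2. C9 and C3 stand cis across the double bond C4-C8. C2 bears one hydrogen and the phenoxy oxygen, and that oxygen stands cis to C8 across the double bond C3-C2. The product has a new six-membered carbon ring, closed by C7-C2. In it C7 is a ring ketone carbon, and C2 is a saturated stereocentre bearing hydrogen and the phenoxy oxygen.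

On geometries from B3LYP-D3(BJ)/def2-SVP throughout: electronic energies in the gas phase, with barriers from the reactant at its lowest located minimum. Between M06-2X/def2-TZVP and ωB97M-V/def2-TZVP this step's barrier moves by -1.1 kcal/mol: from 25.4 kcal/mol to 24.3 kcal/mol. Its class, 115 steps computed alike, has a median of -0.7 kcal/mol for that change, with eight of ten from -1.1 kcal/mol to -0.4 kcal/mol: this step lies at the lower edge of that span. Add the class's median to a barrier at M06-2X/def2-TZVP: in eight of ten or more of these steps the sum lay within 0.4 kcal/mol of the barrier at ωB97M-V/def2-TZVP; on a next step of the class allow for as much. Left as it stands, this step's 25.4 kcal/mol at M06-2X/def2-TZVP lies 1.1 kcal/mol from its barrier at ωB97M-V/def2-TZVP; the sum with the median, 24.7 kcal/mol, is 0.4 kcal/mol off, within the allowance. This step is itself among the 115 steps counted.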